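`c1csc([C:4]#[N+:3][O-:9])c1.C[C:1](c1ncco1)=[S:8]`

We start with a ring of five atoms, C1, S8, C4, N3 and O9, and with the drawing itself: `c1csc([C:4]#[N+:3][O-:9])c1.C[C:1](c1ncco1)=[S:8]>>C[C@@:1]1(c2ncco2)[O:9][N:3]=[C:4](c2cccs2)[S:8]1`. The step drawn here, read from left to right, is a 1,3-dipolar cycloaddition of a nitrile oxide to a thiocarbonyl group. Partner A is `[O-:9][N+:3]#[C:4]c1cccs1`, which bears N3, C4 and O9, and partner B is `C[C:1](=[S:8])c1ncco1`, which bears C1 and S8. Two bonds form, C4-S8 and O9-C1. S8-C1 drops to a single bond, and C4-N3 is drawn triple on the left and double on the right. C1 carries a methyl group and an oxazole ring; C4 carries a thiophene ring. Now we write our questions on the board. Does the path run over one saddle point, or does an intermediate lie on it? How far has each new bond come at the top, and which partner gives electrons?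

Take the path: the path has a single stage. The optimised structure at the top has lengths of 2.37 Å for C4-S8 and 2.41 Å for O9-C1 at the transition state. At the other end of the path, the ring has C4-S8 measuring 1.78 Å at the product end of the path and O9-C1 measuring 1.44 Å. To follow the progress of each bond, we turn to bond orders: charges are IAO charges and bond orders are Wiberg bond orders in the IAO basis, at B3LYP-D3(BJ)/def2-SVP. C4-S8 has covered 31% of the way to its product bond order at the transition state, and O9-C1 has covered 19% of the way to its product bond order. Along the path O9-C1 lags behind C4-S8. Among the old bonds, the same structure carries a C4-N3 bond order of 2.05 at the transition state, an S8-C1 bond order of 1.53 and an O9-N3 bond order of 1.40. The calculation assigns a synchronicity of 0.77 at the transition state, and the transition state is early.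

Now we need energies, and we fix the convention: here the level is ωB97M-V/def2-TZVP//B3LYP-D3(BJ)/def2-SVP in the gas phase, energies are told in free energy (low modes after Grimme, 1 atm) and a barrier is measured from the complex of the two partners, save where something else is named. Which partner gives electrons? The gap from the HOMO of partner A to the LUMO of partner B at B3LYP-D3(BJ)/def2-SVP, 3.6 eV, is smaller than the gap from the HOMO of partner B to the LUMO of partner A at B3LYP-D3(BJ)/def2-SVP, 4.3 eV. At the saddle point we find a net charge of 0.01 e on partner A at the transition state and a net charge of -0.01 e on partner B at the transition state.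

What does it cost to bend each partner into shape? The electronic distortion energy of partner A at B3LYP-D3(BJ)/def2-SVP in the gas phase, 14.2 kcal/mol, is larger than that of partner B, 4.1 kcal/mol. Against that stands an electronic interaction energy of -17.3 kcal/mol between the two distorted partners at the transition state at B3LYP-D3(BJ)/def2-SVP in the gas phase.

How high is the climb? The calculation gives a barrier of 12.6 kcal/mol at ωB97M-V/def2-TZVP//B3LYP-D3(BJ)/def2-SVP in the gas phase, in free energy (low modes after Grimme, 1 atm), above the complex of the two partners. And where does the step end? Next comes a -32.8 kcal/mol reaction energy at ωB97M-V/def2-TZVP//B3LYP-D3(BJ)/def2-SVP in the gas phase, in free energy (low modes after Grimme, 1 atm), between the minima at the two ends of the path.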